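The forecaster pictured the step from the drawing alone: `[CH3:4][OH:3].CCC[C@@H](C)[CH:1]=[O:9]>>[CH2:4]=[O:3].CCC[C@@H](C)[CH2:1][OH:9]`. The step drawn here, read from left to right, is an uncatalysed transfer of two hydrogens from an alcohol to a carbonyl group. Partner A is `[CH3:4][OH:3]`, which bears C4, O3, H4 and H3, and partner B is `CCC[C@@H](C)[CH:1]=[O:9]`, which bears C1 and O9.

The structures fix the bookkeeping. H4-C1 and H3-O9 form, and H4-C4 and O3-H3 break. C4-O3 rises to a double bond, and C1-O9 drops to a single bond.

The forecaster reasoned that H4 would travel to C1 as a hydride and that H3 would travel to O9 as a proton. It argued that no metal or acid would assist the carbonyl group. C1 would have to accept the hydride without prior activation. The forecaster thought that O3 would have to release H3 while taking on partial positive charge. It reasoned that the hydride would pass between the two carbons with scant electrostatic help. The forecaster thought that the branched alkyl group on partner B would raise the cost slightly. It reasoned that partner A would be a poor hydride donor because its product carbonyl would gain the least stabilisation. The forecaster judged that the step should be close to thermoneutral or mildly uphill. It reasoned that the transition state should stand near the middle of the path. H4 should sit about midway between C4 and C1. The forecaster concluded with three figures: a length for H4-C1, a length for H3-O9 and a barrier above the complex of the two partners.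

The calculation can be taken one question at a time, with geometry ahead of energy. The path runs in one stage. Its saddle point has a single imaginary frequency of 1476i cm-1.

Consider the carbon-hydrogen contact that is being made. The optimised structure shows an H4-C1 distance of 1.34 Å at the transition state. The forecast of 1.38 Å for H4-C1 came out 0.04 Å too long, which counts as a hit. The oxygen-hydrogen contact on partner B comes next, with an H3-O9 distance of 1.17 Å. The forecast of 1.20 Å for H3-O9 came out 0.03 Å too long, which counts as a hit. For comparison, the finished alcohol has an H4-C1 distance of 1.11 Å at the product end of the path and an H3-O9 distance of 0.97 Å.

The bonds being given up belong to partner A. Its geometry has an H4-C4 distance of 1.11 Å at the reactant end of the path and an O3-H3 distance of 0.98 Å. The corresponding values are then an H4-C4 distance of 1.34 Å at the transition state and an O3-H3 distance of 1.22 Å.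

Lengths alone leave open how far each bond has come, and bond orders address that question. Bond orders are Wiberg bond orders in the IAO basis and charges are IAO charges, at B3LYP-D3(BJ)/def2-SVP. The bond order of H4-C1 at the transition state, 0.46, and that of H3-O9, 0.46, are about the same. The bond order of O3-H3 at the transition state, 0.41, is smaller than that of H4-C4, 0.47. The two carbon-oxygen bonds show a bond order of 1.35 for C4-O3 at the transition state and a bond order of 1.30 for C1-O9. On average the four forming and breaking bonds stand at 51% of their change in bond order. The blind forecast that the transition state would be central holds: the transition state is central. H4-C1, H3-O9, H4-C4 and O3-H3 are about equally far along at the transition state. Between the two molecules, the charge account reads as follows: partner A has given up 0.19 e of charge at the transition state, and partner B has taken up 0.19 e of charge at the transition state.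

Energy remains. Unless something else is named, an energy here is an electronic energy at M06-2X/def2-TZVP on geometries from B3LYP-D3(BJ)/def2-SVP in the gas phase, and a barrier is counted from the complex of the two partners. The balance of the step is a 9.2 kcal/mol reaction energy in electronic energy between the minima at the two ends of the path at M06-2X/def2-TZVP//B3LYP-D3(BJ)/def2-SVP in the gas phase. The cost of reshaping the molecules can be stated separately. The electronic distortion energy of partner A at B3LYP-D3(BJ)/def2-SVP in the gas phase, 50.8 kcal/mol, is larger than that of partner B, 15.9 kcal/mol. Against these costs stands an electronic interaction energy of -44.5 kcal/mol between the two distorted partners at the transition state at B3LYP-D3(BJ)/def2-SVP in the gas phase. The 50.8 kcal/mol of electronic energy to distort partner A, the 15.9 kcal/mol of electronic energy to distort partner B and the electronic interaction energy of -44.5 kcal/mol between them add up to the barrier of 22.2 kcal/mol in electronic energy above the separated molecules at B3LYP-D3(BJ)/def2-SVP in the gas phase. For the barrier itself, the calculation gives a 36.4 kcal/mol barrier in electronic energy above the complex of the two partners at M06-2X/def2-TZVP//B3LYP-D3(BJ)/def2-SVP in the gas phase. The blind forecast of 42.0 kcal/mol for the barrier in electronic energy above the complex of the two partners at M06-2X/def2-TZVP//B3LYP-D3(BJ)/def2-SVP in the gas phase came out 5.6 kcal/mol too high.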